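The bonds at issue in `COC(=O)[c:7]1[n:5][n:6][n:8](-c2ccc(C(C)=O)cc2)[n:1]1>>COC(=O)[C:7]#[N+:1][N-:8]c1ccc(C(C)=O)cc1.[N:5]#[N:6]` are C7-N5 and N8-N6, and both break. The step drawn here, read from left to right, is a loss of dinitrogen from a 2-substituted tetrazole to a nitrile imine.

What is the reactant? It is a five-membered ring of one carbon and four nitrogen atoms. C7 is the ring carbon, and its neighbours in the ring are N5 and N1. N6 stands between N5 and N8, and N8 is bonded to N1.

What sits at these atoms beyond the ring bonds? C7 carries a methyl ester group, attached directly through the carbonyl carbon of the ester. N8 carries a benzene ring, and an acetyl group stands at the para position of that benzene ring. N5, N6 and N1 carry no substituent.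

What do the two breaking bonds give? N5 and N6 depart as one molecule, `N#N`, and a triple bond joins them there. The other product, `COC(=O)[C:7]#[N+:1][N-:8]c1ccc(C(C)=O)cc1`, is an open chain of C7, N1 and N8 between the ester group and the benzene ring.

How is that chain drawn? C7 and N1 are joined by a triple bond, and a single bond links N1 to N8. N1 has a formal positive charge and N8 a formal negative charge, and the molecule is neutral overall.

Nothing was optimised in a solvent model: the gas-phase geometries are kept, and the energy in such a model is computed on them as they are; as its zero a barrier has the reactant at its lowest located minimum; every barrier here is an electronic energy at B3LYP-D3(BJ)/def2-SVP. For this step the calculation gives a barrier of 34.4 kcal/mol in the gas phase and of 36.0 kcal/mol in a conductor-like polarizable continuum model of toluene, and the shift is +1.6 kcal/mol. Looking at all 274 counted steps of this class, the median of the shifts is +1.7 kcal/mol, and +0.6 kcal/mol to +2.0 kcal/mol is the span of eight in ten; this step, itself counted, lies within that span. As for a further step of this class, its barrier in the gas phase plus 1.7 kcal/mol stands for the one in the conductor-like model of toluene; the margin on that is 1.1 kcal/mol, the farthest that the span runs from its median; the margin is as wide as the shift scatters in the class and says nothing of a model's accuracy; with 1.1 kcal/mol of margin on 1.7 kcal/mol, eight cases of ten share the sign of the shift, while its size runs from +0.6 kcal/mol to +2.0 kcal/mol. This step's barrier by the rule is 34.4 kcal/mol plus 1.7 kcal/mol, which is 36.1 kcal/mol, and the calculation in the conductor-like model of toluene has 36.0 kcal/mol; the gap, 0.1 kcal/mol, lies inside the margin; without the 1.7 kcal/mol of the rule the gap is 1.6 kcal/mol.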